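Two bonds have to be made in `C/[CH:3]=[N+:6]1\CCC(=O)[N-:4]1.N#CC[N:5]=[CH2:2]>>C[C@H:3]1[N:6]2CCC(=O)[N:4]2[CH2:2][N:5]1CC#N`: C3-N5 and N4-C2. No bond is drawn as breaking, and every atom of both partners ends up in the product. C3-N6 drops to a single bond, and N5-C2 drops to a single bond.

In `C/[CH:3]=[N+:6]1\CCC(=O)[N-:4]1`, C3 carries a methyl group and one hydrogen and is double-bonded to the ring nitrogen N6, which bears the formal positive charge. N6 is bonded directly to N4, which bears the formal negative charge, and N4 is also bonded to a carbonyl carbon. The ring of this partner has five members: two nitrogen atoms, a carbonyl carbon and two methylene carbons. The chain C3, N6, N4 has N6 as its middle atom and C3 and N4 as its ends.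

In `[CH2:2]=[N:5]CC#N`, N5 carries the cyanomethyl group, and C2 is a methylene end double-bonded to N5. C3 is to be joined to N5, and N4 to C2. In `C[C@@H:3]1[N:5](CC#N)[CH2:2][N:4]2C(=O)CC[N:6]12`, N6 and N4 are the shared atoms of two fused rings, and the formal charges on both are gone. The cyano group, the carbonyl group and the methyl group on C3 stand unchanged.

The step drawn here, read from left to right, is a 1,3-dipolar cycloaddition of an azomethine imine to an imine.

How high does the energy stand at the transition state, and where on the way does that point lie? Throughout, the level is B3LYP-D3(BJ)/def2-SVP in the gas phase, the energies are given in electronic energy and a barrier is counted from the complex of the two partners, unless something else is named. Bond orders are Wiberg bond orders in the IAO basis. The path runs in one stage.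

The atom pairs to look at are C3 with N5 and N4 with C2: once 26% of the stretch of the path in which the bonds change lies behind, the electronic energy at B3LYP-D3(BJ)/def2-SVP in the gas phase has come to 9.2 kcal/mol above the complex of the two partners; C3-N5 measures 2.57 Å (bond order 0.07), N4-C2 measures 2.44 Å (0.12).

Where does the transition state lie? The transition state lies at 61% of the stretch of the path in which the bonds change. How far have the bond changes come there? Judged by how far the bond changes have come at the transition state, 43% on average (under 40% early, over 60% late), the transition state is central; the per cent of the stretch says where it lies on the way, which is another measure. The transition state on this path has the exo shape.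

How high is it? The calculation gives a 16.7 kcal/mol barrier at B3LYP-D3(BJ)/def2-SVP in the gas phase, in electronic energy, above the complex of the two partners, and beside it stands a 17.8 kcal/mol barrier at ωB97M-V/def2-TZVP//B3LYP-D3(BJ)/def2-SVP in the gas phase, in electronic energy, above the complex of the two partners.

For C3-N5 and N4-C2 at the transition state, once 61% of the stretch of the path in which the bonds change lies behind, the electronic energy at B3LYP-D3(BJ)/def2-SVP in the gas phase has come to 16.7 kcal/mol above the complex of the two partners; C3-N5 measures 2.08 Å (bond order 0.39), N4-C2 measures 1.98 Å (0.46).

The path goes on beyond the point at 61% of that stretch: the energy there is still 34.6 kcal/mol above the minimum at the product end of the path. The step carries a -17.9 kcal/mol reaction energy at B3LYP-D3(BJ)/def2-SVP in the gas phase, in electronic energy, between the minima at the two ends of the path.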